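Look at what sits on and next to the reacting atoms in `CS(=O)(=O)n1[cH:6][cH:7][cH:3][cH:1]1.CCC[CH:8]=[O:9]>>CCC[C@H:8]1[C@H:6]2N(S(C)(=O)=O)[C@H:1]([CH:3]=[CH:7]2)[O:9]1`. C1 and C6 are the two ring carbons bonded to the nitrogen of a five-membered ring, and that nitrogen carries the methylsulfonyl group. C8 is the carbonyl carbon of butanal and bears the propyl chain, and O9 is its oxygen.

What has to change? Two bonds form, C6-C8 and C1-O9. C7-C3 rises to a double bond, while C6-C7, C3-C1 and C8-O9 each drop to a single bond. On the exo path the reacting atoms form a ring of six atoms at the transition state. As drawn, from left to right, this step is a hetero-Diels-Alder reaction of a diene with a heterodienophile.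

What barrier would you expect from the structures? The forecaster reasoned that the aromatic ring would have to give up a good part of its stabilisation. It argued that a carbonyl would make a poor dienophile with no acid to activate it. And the energy of the whole step? The forecaster reasoned that trading two pi bonds for two sigma bonds would ordinarily pay. It thought that the lost aromatic stabilisation and the bridged skeleton would eat up that gain. The forecaster expected a reaction close to thermoneutral and slightly downhill.

Now to the calculation. Note the convention: what follows is electronic energy at ωB97M-V/def2-TZVP on geometries from B3LYP-D3(BJ)/def2-SVP in the gas phase, with each barrier counted from the separated molecules, wherever nothing else is named. The saddle point then stands at a 31.6 kcal/mol barrier at ωB97M-V/def2-TZVP//B3LYP-D3(BJ)/def2-SVP in the gas phase, in electronic energy, above the separated molecules. On that height, the blind forecast of 32.0 kcal/mol for the barrier in electronic energy above the separated molecules at ωB97M-V/def2-TZVP//B3LYP-D3(BJ)/def2-SVP in the gas phase proved 0.4 kcal/mol too high, which counts as a hit.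

But which number do you quote as the barrier? Bring in zero-point energy and you have a 33.9 kcal/mol barrier at ωB97M-V/def2-TZVP//B3LYP-D3(BJ)/def2-SVP in the gas phase, in electronic energy with zero-point energy, above the separated molecules. Enthalpy gives a 32.9 kcal/mol barrier at ωB97M-V/def2-TZVP//B3LYP-D3(BJ)/def2-SVP in the gas phase, in enthalpy, above the separated molecules. Turn to free energy and you meet a 48.0 kcal/mol barrier at ωB97M-V/def2-TZVP//B3LYP-D3(BJ)/def2-SVP in the gas phase, in free energy (harmonic, 1 atm), above the separated molecules.

What does the treatment of low modes after Grimme do? It places each vibration's entropy between that of a harmonic oscillator and that of a free rotor, the softer the vibration the closer to the rotor. With it you get a 48.4 kcal/mol barrier at ωB97M-V/def2-TZVP//B3LYP-D3(BJ)/def2-SVP in the gas phase, in free energy (low modes after Grimme, 1 atm), above the separated molecules. Change the standard state and the harmonic treatment gives a 46.1 kcal/mol barrier at ωB97M-V/def2-TZVP//B3LYP-D3(BJ)/def2-SVP in the gas phase, in free energy (harmonic, 1 M), above the separated molecules.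

Now keep the geometries and swap the method. Level after level on the same structures (the saddle point and the minima on both sides, from B3LYP-D3(BJ)/def2-SVP), the barrier in electronic energy above the separated molecules in the gas phase reads 28.7 kcal/mol at B3LYP-D3(BJ)/def2-SVP, 28.8 kcal/mol at M06-2X/6-31G(d), 34.1 kcal/mol at M06-2X/def2-TZVP, 30.2 kcal/mol at ωB97X-D/def2-SVP and 31.6 kcal/mol at ωB97M-V/def2-TZVP.

What about a surrounding medium? The barrier, counted from the separated molecules, rises by 2.4 kcal/mol on the way from the gas phase into the SMD (solvation model based on density) continuum model of acetonitrile, at B3LYP-D3(BJ)/def2-SVP, in electronic energy.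

Where does the step lead? The path ends with a 15.7 kcal/mol reaction energy at ωB97M-V/def2-TZVP//B3LYP-D3(BJ)/def2-SVP in the gas phase, in electronic energy, between the minima at the two ends of the path. The separate molecules give an 8.5 kcal/mol reaction energy at ωB97M-V/def2-TZVP//B3LYP-D3(BJ)/def2-SVP in the gas phase, in electronic energy, between the separate, relaxed molecules of the two sides. The blind forecast of -3.0 kcal/mol for the reaction energy in electronic energy between the separate, relaxed molecules of the two sides at ωB97M-V/def2-TZVP//B3LYP-D3(BJ)/def2-SVP in the gas phase proved 11.5 kcal/mol too low.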